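Which bonds form and which break in each of the two reactions below, and what does the calculation find for each?

`C=[C:2]([OH:1])[CH:4](N)[C:3](=O)O>>C=[C:2]=[CH:4]N.O=[C:3](O)[OH:1]` is the first reaction. In it one bond forms, C3-O1, and two bonds break, C4-C3 and C2-O1. `CC(C)[NH:9][C:5](=O)[CH2:12]O>>CC(C)[N:9]=[C:5]=O.O[CH3:12]` is the second reaction. In it one bond forms as well, C12-H9, and two bonds break, N9-H9 and C12-C5.

Take the first reaction atom by atom. It starts from an amino acid that carries an enol. C3 is the carbon of the carboxylic acid group. C4, the carbon next to it, bears the amino group and a hydrogen. C2 is the next carbon along the chain; it bears the hydroxyl group, whose oxygen is O1, and a double bond to a terminal methylene. O1 moves from C2 to C3: C2-O1 breaks and C3-O1 forms. C4-C3 breaks as well, and the acid carbon leaves the chain, carrying O1 with it. The reacting atoms O1, C2, C4 and C3 form a ring of four atoms at the transition state. C4-C2 rises to a double bond. C2 starts with a double bond to the methylene, a single bond to C4 and a single bond to O1; it ends with two double bonds, the central carbon of an allene with the amino group on C4. C3 starts bound to two oxygens and to C4; it ends bound to three oxygens, the carbon of carbonic acid. Each hydrogen stays on the atom that bears it at the start: on the methylene, on C4, on the amino nitrogen, on the acid oxygen and on O1.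

The second reaction starts from an amide. N9 is the amide nitrogen; it bears an isopropyl group and the hydrogen H9. C5 is the carbonyl carbon. C12 is a methylene that carries a hydroxyl group and is joined to C5. H9 moves from N9 to C12: N9-H9 breaks and C12-H9 forms. C12-C5 breaks as well, and C12 leaves with H9 and its hydroxyl group. The reacting atoms C12, H9, N9 and C5 form a ring of four atoms at the transition state. N9-C5 rises to a double bond. C5 starts with a double bond to oxygen, a single bond to N9 and a single bond to C12; it ends with two double bonds, the central carbon of an isocyanate. N9 starts bound to the isopropyl carbon, H9 and C5; it ends bound to the isopropyl carbon and C5 alone. Methanol is there at the end as well, with C12 bearing the former H9 beside the hydrogens of its methylene. The other hydrogens sit on the isopropyl group and on the hydroxyl oxygen, and they stay where they are.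

Read side by side, the drawings share a good deal. In each reaction a carbon-carbon bond breaks and one atom changes its partner. Each holds a nitrogen and a carbonyl group at the start. Each ends with three atoms joined by two double bonds, an allene in one case and an isocyanate in the other. They differ in much else. The atom that moves is an oxygen in the first reaction and a hydrogen in the second. The nitrogen of the first reaction is an amino group, that of the second is part of an amide. The first reaction has a carbon-carbon double bond at the start, and the second carries an isopropyl group that stays untouched.

As a pair, in the second reaction a hydrogen is among the atoms whose bonds form or break, in the first reaction none is; both start from one molecule and end as more than one; the two are paired because their electronic barriers lie within 5.0 kcal/mol, their heavy atoms within three, they share no molecule and are not of one class.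

The calculation follows each reaction from the drawn start to the saddle point with its ring of four atoms.

All barriers here stand at ωB97M-V/def2-TZVP on geometries from B3LYP-D3(BJ)/def2-SVP in the gas phase; each barrier is counted from the minimum at the reactant end of the path. A frequency calculation at B3LYP-D3(BJ)/def2-SVP gives the zero-point and thermal terms; the temperature is 298.15 K.

For the first reaction, in kcal/mol: 84.0 in electronic energy, 80.3 with zero-point energy, 80.3 as an enthalpy, 80.8 as a free energy (harmonic, 1 atm), 80.5 as a free energy (low modes after Grimme, 1 M). The barrier of the second reaction, kind by kind, in kcal/mol: 87.0 (electronic energy), 81.9 (with zero-point energy), 82.0 (enthalpy), 81.8 (free energy, harmonic, 1 atm), 81.8 (free energy, low modes after Grimme, 1 M).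

Moving the standard state from 1 atm to 1 M leaves both free-energy barriers as they are: in each reaction one species goes in and one saddle point comes out. What is left of the last step once the standard state is set aside, -0.3 in the first reaction and 0.0 kcal/mol in the second, is the low modes' treatment after Grimme.

In electronic energy the second reaction's barrier is the higher by 3.0 kcal/mol, in free energy (low modes after Grimme, 1 M) by 1.3 kcal/mol: the gap has shrunk by 1.7 kcal/mol. Zero-point energy gives +1.4, the step to enthalpy -0.1, the step to free energy +0.7 and the last step -0.3 kcal/mol to the first reaction's barrier less the second's; a plus raises the first reaction's barrier against the second's. No other step moves the gap as far as zero-point energy does; in 81 of every 100 pairs of this kind (a hydrogen at the changing bonds in one reaction alone; both from one molecule to more than one) chosen as this one is, computed alike, in which one step leads at all, the same step leads. Zero-point energy shifts the second reaction's barrier by -5.1 and the first reaction's by -3.7 kcal/mol; the lower of the two steps is the second reaction's.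

In the second reaction the bond N9-H9 joins the amide nitrogen to its hydrogen, between the isopropyl group and the carbonyl carbon. The drawings show seven bonds to hydrogen at the start of the first reaction and eleven at the start of the second. Above 2,500 cm-1 the first reaction has seven modes in the reactant and seven at the saddle point, the second eleven and ten; in both the first count equals the number of bonds to hydrogen atoms; the second reaction has one such mode fewer at its saddle point and one bond to hydrogen that breaks, N9-H9; the first reaction has none fewer and none that breaks. The modes above 2,500 cm-1 move the first reaction's barrier by -0.2 and the second's by -5.1 kcal/mol: the second reaction's part is the lower; all other modes together move the first's by -3.5 and the second's by 0.0 kcal/mol.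

The zero-point step is the lower where a hydrogen is among the atoms whose bonds form or break, as in 82 of 100 pairs of this kind; here every pair of the kind is counted, whichever step leads, and only the two zero-point steps are compared. The modes above 2,500 cm-1 are the stretches of the bonds to hydrogen; in the second reaction the hydrogen whose bond breaks has no such stretch at the saddle point, and that stretch's zero-point energy comes off the barrier; all other modes together close again 3.5 kcal/mol of the gap of 4.9 kcal/mol that the modes above 2,500 cm-1 put between the two zero-point steps.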